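In `COC(=O)C[N+:1]([BH-:7](C)C)=[CH2:8]>>COC(=O)C[N:1]([B:7](C)C)[CH3:8]`, the bond H7-C8 forms and the bond B7-H7 breaks. As drawn, from left to right, this step is a hydride shift from boron to carbon in the Lewis adduct of a borane and an imine. The step starts from the Lewis adduct of the borane and the imine, and the B-N bond stays; the saddle point and the path are computed here for that adduct alone, in the gas phase.

Read from the left, the structure has a formal positive charge on N1 and a formal negative charge on B7. N1 carries the side chain with the methyl ester, is joined to C8 by a double bond and is joined to B7 by a single bond. B7 carries two methyl groups and H7. On the right, both formal charges are gone. C8-N1 drops to a single bond, and C8 with the former H7 now makes up a methyl group on N1. B7 keeps its two methyl groups and its bond to N1, and it has three neighbours in place of four.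

How high does the saddle point stand for this passage of H7? How much energy separates the two ends of the step? And how far do these numbers differ from one level to another? The saddle point and the minima on both sides were optimised at B3LYP-D3(BJ)/def2-SVP, and the other levels here are single points on those geometries. Here the level is B3LYP-D3(BJ)/def2-SVP in the gas phase, energies are told in electronic energy and a barrier is measured from the reactant at its lowest located minimum, save where something else is named.

For the passage of H7 from B7 to C8, the calculation finds a 27.3 kcal/mol barrier at B3LYP-D3(BJ)/def2-SVP in the gas phase, in electronic energy, above the reactant at its lowest located minimum. The step as a whole comes out with a -37.0 kcal/mol reaction energy at B3LYP-D3(BJ)/def2-SVP in the gas phase, in electronic energy, between the reactant and the product, each at its lowest located minimum.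

The first single point is at M06-2X/def2-TZVP. For the same saddle point, this calculation gives a 27.2 kcal/mol barrier at M06-2X/def2-TZVP//B3LYP-D3(BJ)/def2-SVP in the gas phase, in electronic energy, above the reactant at its lowest located minimum. Its figure for the whole step is a -36.9 kcal/mol reaction energy at M06-2X/def2-TZVP//B3LYP-D3(BJ)/def2-SVP in the gas phase, in electronic energy, between the reactant and the product, each at its lowest located minimum. In electronic energy in the gas phase, the change from B3LYP-D3(BJ)/def2-SVP to M06-2X/def2-TZVP//B3LYP-D3(BJ)/def2-SVP moves the barrier, counted from the reactant at its lowest located minimum, by 0.1 kcal/mol: the two values count as about the same.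

The second single point is at PBE0-D3(BJ)/def2-SVP. The passage of H7 now stands at a 25.6 kcal/mol barrier at PBE0-D3(BJ)/def2-SVP//B3LYP-D3(BJ)/def2-SVP in the gas phase, in electronic energy, above the reactant at its lowest located minimum. The whole step comes to a -38.6 kcal/mol reaction energy at PBE0-D3(BJ)/def2-SVP//B3LYP-D3(BJ)/def2-SVP in the gas phase, in electronic energy, between the reactant and the product, each at its lowest located minimum. In electronic energy in the gas phase, the change from B3LYP-D3(BJ)/def2-SVP to PBE0-D3(BJ)/def2-SVP//B3LYP-D3(BJ)/def2-SVP lowers the barrier, counted from the reactant at its lowest located minimum, by 1.7 kcal/mol.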